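`C[CH:9]([C:6](=O)O)[CH2:5][O:2]O`

Note to self, reading the drawing: in the reactant, C9 carries a methyl group, one hydrogen and the carboxylic acid carbon C6, and its neighbour C5 is a methylene carbon carrying the hydroperoxy group through O2: `C[CH:9]([C:6](=O)O)[CH2:5][O:2]O>>C[CH:9]=[CH2:5].O=[C:6](O)[O:2]O`. Sorted by what happens to the bonds, this step stands with steps that start from one molecule, from two public data sets, recomputed alike, in which likewise a carbon-oxygen bond forms, a carbon-carbon bond breaks, a carbon-oxygen bond breaks and a carbon-carbon single bond becomes a double bond. The class takes in which changing bonds share an atom and leaves out all else in a structure; in size the members go up to 10 non-hydrogen atoms.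

The reactant is a single molecule, a carboxylic acid with a hydroperoxide on its carbon chain. C6 and O2 are unbonded here, and the path between them runs through C9 and C5. C6 holds a carbonyl oxygen and a hydroxyl group besides C9; O2 holds the outer oxygen of the hydroperoxy group, and that oxygen bears the hydrogen. C5-O2 breaks and C6-O2 forms, which hands the hydroperoxy group from C5 to C6. C9-C6 breaks, which cuts the carboxyl carbon off the chain, and C9-C5 rises to a double bond. At the saddle point C9, C6, O2 and C5 are the ring of four reacting atoms. Two molecules come apart: propene, whose new double bond joins C9, still bearing its methyl group, to C5, now a terminal methylene; and a one-carbon peroxy acid in which C6 newly bears O2 beside its carbonyl oxygen and hydroxyl group.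

The geometries come from B3LYP-D3(BJ)/def2-SVP; the barriers, electronic energies in the gas phase, count from the minimum at the reactant end of the path. This step's barrier reads 64.8 kcal/mol at B3LYP/def2-SVP and 64.6 kcal/mol at B3LYP-D3(BJ)/def2-SVP, a move by -0.2 kcal/mol. Among the 343 steps of its class computed alike the median move is -0.1 kcal/mol; between -0.8 kcal/mol and +0.4 kcal/mol lie eight of ten: this step lies inside that span. In the median the class hardly moves, by -0.1 kcal/mol: what matters is the allowance; the barrier at B3LYP-D3(BJ)/def2-SVP of a next step computed alike is estimated by its barrier at B3LYP/def2-SVP with the class's median added, give or take 0.7 kcal/mol: eight of ten or more of the counted steps lay inside. Left as it stands, this step's 64.8 kcal/mol at B3LYP/def2-SVP lies 0.2 kcal/mol from its barrier at B3LYP-D3(BJ)/def2-SVP; the sum with the median, 64.7 kcal/mol, is 0.1 kcal/mol off, within the allowance. This step belongs to the 343 steps counted.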